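`[H]/[N:7]=[CH:8]\C.O=[CH:1][NH:9]O`

A ring of four reacting atoms, N7, C8, N9 and C1, stands at the saddle point of the step `[H]/[N:7]=[CH:8]\C.O=[CH:1][NH:9]O>>C[C@@H:8]([NH:7][CH:1]=O)[NH:9]O`. Sorted by what happens to the bonds, this step stands with steps that start from two molecules, from a public data set, recomputed at one level, in which likewise two carbon-nitrogen bonds form, a carbon-nitrogen bond breaks and a carbon-nitrogen double bond becomes a single bond. Of a structure only the changing bonds, and which of them have an atom in common, decide on membership; 10 non-hydrogen atoms is the largest member's size. One molecule, `[H]/[N:7]=[CH:8]\C`, is ethanimine, in which a carbon-nitrogen double bond joins N7 to C8. N7 carries one hydrogen; C8 carries one hydrogen and a methyl group. The partner, `O=[CH:1][NH:9]O`, is formamide with a hydroxyl group on its nitrogen. C1 is the formyl carbon, doubly bonded to oxygen and bearing one hydrogen; N9 is the amide nitrogen, bonded to C1, to the hydroxyl oxygen and to one hydrogen. Neither molecule carries a formal charge as drawn. Between the two molecules, two bonds form: C8-N9 joins the imine carbon to the amide nitrogen, and N7-C1 joins the imine nitrogen to the formyl carbon. N9-C1 breaks, and C8-N7 drops to a single bond. In the product, `C[C@@H:8]([NH:7][CH:1]=O)[NH:9]O`, the new bonds make C8 a stereocentre as drawn, bearing N7, N9, a methyl group and a hydrogen; N7 now bears the formyl group, C8 and a hydrogen, and N9 bears C8, the hydroxyl group and a hydrogen. The two barriers told here count from the separated molecules; in this class two molecules meet at the saddle point; all at B3LYP-D3(BJ)/def2-SVP, geometries and harmonic frequencies too, as ideal gases at 298.15 K and 1 atm each. A Gibbs free energy of activation adds to the electronic barrier the changes in zero-point energy, thermal enthalpy and, times minus the temperature, entropy. This step's barrier is 27.9 kcal/mol in electronic energy and 42.7 kcal/mol in free energy: a correction of +14.8 kcal/mol. Taken alone the entropy term amounts to +14.0 kcal/mol; joining two freely moving molecules into one unit at the saddle point trades translation and rotation for vibration. Over 102 counted steps of the class: a median correction of +13.9 kcal/mol, +12.0 kcal/mol to +15.1 kcal/mol for four in five; this step's correction lies inside that range. With 13.9 kcal/mol added, the electronic barrier met the barrier in free energy within 1.9 kcal/mol in at least four of five counted steps; the same serves for a further step of the class. 27.9 kcal/mol plus 13.9 kcal/mol makes 41.8 kcal/mol; computed: 42.7 kcal/mol; the gap, 0.9 kcal/mol, lies inside the margin.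

How often such an estimate holds was counted on some computed cases of the class; for further cases it may hold less often.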